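In `C[C@H:1]([CH2:7]CCC#N)[N+:4](C)(C)[O-:6]>>C/[CH:1]=[CH:7]\CCC#N.C[N:4](C)[OH:6]`, a methyl group, one hydrogen and the positively charged nitrogen N4 sit on C1, and the neighbouring C7 bears H7, one further hydrogen and a chain of two methylene groups ending in a cyano group. The step drawn here, read from left to right, is a Cope elimination. The reactant `C[C@H:1]([CH2:7]CCC#N)[N+:4](C)(C)[O-:6]` is an amine oxide: N4 is bonded to two methyl groups, to C1 and to O6, and it carries a formal positive charge, while O6 carries a formal negative charge. C1 is a stereocentre with a defined configuration as drawn. The product side holds two separate molecules. One is the open-chain nitrile `C/[CH:1]=[CH:7]\CCC#N`, with six carbons counting the cyano carbon. The other is dimethylhydroxylamine `C[N:4](C)[OH:6]`, in which N4 is bonded to the two methyl groups and O6, and O6 bears the former H7. Neither product carries a formal charge. H7 passes from C7 to O6: the H7-C7 bond breaks and the H7-O6 bond forms. The C1-N4 bond breaks as well. C7-C1 rises to a double bond, drawn cis, with the methyl group on C1 and the chain on C7 on the same side. By reaction energy is meant the difference between the separate, relaxed molecules of the two sides; both levels are run on one set of geometries, from B3LYP-D3(BJ)/def2-SVP; electronic energies in the gas phase are used throughout. At B3LYP/def2-SVP this step's reaction energy is -1.9 kcal/mol; at B3LYP-D3(BJ)/def2-SVP it is 5.3 kcal/mol; that is a shift of +7.2 kcal/mol; the reaction energy's sign turns between the two levels. Among the 81 steps counted for this class, the same change of level shifts the reaction energy by +8.3 kcal/mol in the median, by +6.8 kcal/mol to +10.5 kcal/mol in eight of ten; this step is among those counted and lies inside that span. On a further step of the class, the reaction energy at B3LYP-D3(BJ)/def2-SVP is estimated as the one at B3LYP/def2-SVP plus 8.3 kcal/mol, usually to within 2.2 kcal/mol, that span's farthest reach from its median; such a margin covers the move from one level to the other and says nothing of the error left at the second. Worked on this step, -1.9 kcal/mol plus 8.3 kcal/mol makes 6.4 kcal/mol, where B3LYP-D3(BJ)/def2-SVP gives 5.3 kcal/mol; the difference, 1.1 kcal/mol, is inside the margin; if the 8.3 kcal/mol is left out, the gap comes to 7.2 kcal/mol.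

How often such an estimate holds was counted on some computed cases of the class; for further cases it may hold less often.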